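In `CO[C:7](C[CH:8](N)[C:5](=O)[OH:4])=[O:3]>>CO[C:7]1([OH:3])C[CH:8]1N.O=[C:5]=[O:4]`, the bonds to be made are C8-C7 and O3-H4, and the bonds to be broken are C8-C5 and O4-H4. A carbon-carbon bond forms, a hydrogen-oxygen bond forms, a carbon-carbon bond breaks, a hydrogen-oxygen bond breaks, a carbon-oxygen single bond becomes a double bond and a carbon-oxygen double bond becomes a single bond: this step and the other members of its class, steps that start from one molecule, taken from two public data sets and computed anew, share this pattern of bonds. The class takes in which changing bonds share an atom and leaves out all else in a structure; in size the members go up to 10 non-hydrogen atoms.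

The reactant `CO[C:7](=[O:3])C[CH:8](N)[C:5](=O)[OH:4]` is an amino acid with a methyl ester at the end of its side chain, and no atom in it carries a formal charge. Its backbone is a chain of four carbons. C5 is the carbon of the carboxylic acid group, in which O4 carries H4. C8 bears the amino group and one hydrogen and is joined to C5. A methylene carbon links C8 to C7, and C7 is the carbonyl carbon of the ester, double-bonded to O3 and single-bonded to the methoxy oxygen. C7 and C8 are separated by that methylene carbon alone. In the step, H4 changes its partner from O4 to O3. C7-O3 drops to a single bond, and C5-O4 rises to a double bond. At the saddle point the reacting atoms C8, C5, O4, H4, O3 and C7 form a ring of six atoms. The one molecule gives two neutral molecules. One is carbon dioxide, `O=[C:5]=[O:4]`, in which C5 bears O4 and the other oxygen of the acid group. The other is `CO[C:7]1([OH:3])C[CH:8]1N`, in which the new C8-C7 bond closes a three-membered ring with the methylene carbon. C7 now bears a hydroxyl group, made of O3 and the former H4, as well as the methoxy group, and C8 bears the amino group and its hydrogen.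

Both barriers count from the minimum at the reactant end of the path, at B3LYP-D3(BJ)/def2-SVP, with geometries and harmonic frequencies of that level, as an ideal gas at 298.15 K and 1 atm; in this class one molecule passes through the saddle point. Three terms lead from the electronic barrier to the free energy of activation: zero-point energy, thermal enthalpy, and minus the temperature times the entropy, each as a change. The electronic barrier of this step, 61.8 kcal/mol, becomes 59.0 kcal/mol in free energy: the correction amounts to -2.8 kcal/mol. In the 162 steps counted for this class the median correction is -2.6 kcal/mol, four in five from -4.0 kcal/mol to -1.5 kcal/mol; this step's correction lies inside that range. With only the electronic barrier of a further step in hand: take off 2.6 kcal/mol, keep 1.4 kcal/mol as margin; at least four of five counted steps lay inside. Tried on this step: 61.8 kcal/mol with 2.6 kcal/mol taken off comes to 59.2 kcal/mol; the calculation gives 59.0 kcal/mol: 0.2 kcal/mol off, inside the margin.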